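How much of the new ring is in place when this pair crosses its saddle point, and what does the crossing cost?

We begin with the drawing: `C[Si](C)(C)C[C:3]#[N+:5][CH2-:1].COC(=O)[C:4]#[N:9]>>COC(=O)[C:4]1=[N:9][CH2:1][N:5]=[C:3]1C[Si](C)(C)C`. The step drawn here, read from left to right, is a 1,3-dipolar cycloaddition of a nitrile ylide to a cyano group. Partner A is `[CH2-:1][N+:5]#[C:3]C[Si](C)(C)C`, which bears C1, C3 and N5, and partner B is `COC(=O)[C:4]#[N:9]`, which bears C4 and N9.

Let us walk along the labels. C1 is a methylene end with a formal negative charge, N5 carries a formal positive charge, and C3 holds a methylene group that ends in a trimethylsilyl group. On the other partner, C4 holds the ester group and N9 is the cyano nitrogen. We see two bonds form, C3-C4 and C1-N9. The product is a five-membered ring. C4-N9 is drawn as a triple bond in partner B and as a double bond in the product, and C3-N5 likewise goes from a triple bond in partner A to a double bond.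

That leaves us with open questions. How far apart are the reacting atoms at the transition state? How far has each bond come? Which way do electrons move?

The optimised structure has lengths of 2.22 Å for C3-C4 and 2.58 Å for C1-N9 at the transition state. The finished ring has C3-C4 measuring 1.50 Å at the product end of the path and C1-N9 measuring 1.45 Å.

For the progress of each bond we need a definition: by bond order is meant the Wiberg bond order in the IAO basis, by charge the IAO charge, at B3LYP-D3(BJ)/def2-SVP. C3-C4 has covered 23% of the way to its product bond order at the transition state, and C1-N9 has covered 17% of the way to its product bond order. The two forming bonds have made 20% of their change in bond order on average, and the transition state is early. Among the bonds already present we find C4-N9 with a bond order of 2.60 at the transition state and C1-N5 with a bond order of 1.54.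

Now the electrons, starting with the frontier orbitals. The gap from the HOMO of partner B to the LUMO of partner A at B3LYP-D3(BJ)/def2-SVP, 8.9 eV, is larger than the gap from the HOMO of partner A to the LUMO of partner B at B3LYP-D3(BJ)/def2-SVP, 3.1 eV. As for the charges, partner A has given up 0.25 e of charge at the transition state, and partner B has taken up 0.25 e of charge at the transition state.

We turn to energies. The setting, unless another is named: electronic energy, ωB97M-V/def2-TZVP//B3LYP-D3(BJ)/def2-SVP, the gas phase, with a barrier measured from the complex of the two partners. How high is the climb? The calculation puts the step at a barrier of 6.1 kcal/mol at ωB97M-V/def2-TZVP//B3LYP-D3(BJ)/def2-SVP in the gas phase, in electronic energy, above the complex of the two partners.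

What does it cost to bend each partner into shape? The electronic distortion energy of partner A at B3LYP-D3(BJ)/def2-SVP in the gas phase, 9.3 kcal/mol, is larger than that of partner B, 7.1 kcal/mol. Once bent, the partners meet with an electronic interaction energy of -21.6 kcal/mol between the two distorted partners at the transition state at B3LYP-D3(BJ)/def2-SVP in the gas phase.

How many stages do we count along the way? The path has a single stage.

And where does the step end? The path arrives at the ring with a reaction energy of -65.9 kcal/mol at ωB97M-V/def2-TZVP//B3LYP-D3(BJ)/def2-SVP in the gas phase, in electronic energy, between the minima at the two ends of the path.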